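Notes on the amino ring compound. Groups as drawn in `N[C@H:7]1[CH2:9]O[C:8](=O)[NH:4]1`: C7 bears an amino group and one hydrogen, N4 one hydrogen, C8 a carbonyl oxygen, and C9 two hydrogens, with a ring oxygen joining C8 to C9 to close a five-membered ring. The step as drawn: `N[C@@H:7]1[NH:4][C:8](=O)O[CH2:9]1>>[H]/[N:4]=[CH:7]\N.O=[C:8]1O[CH2:9]1`. The steps classed with this one are steps that start from one molecule, taken from two public data sets and computed anew; they share one pattern of bonds with it: a carbon-carbon bond forms, a carbon-carbon bond breaks, a carbon-nitrogen bond breaks and a carbon-nitrogen single bond becomes a double bond. The sorting looks at the changing bonds and at which of them share an atom, at nothing beyond in the molecule; the members hold up to 10 non-hydrogen atoms.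

C7 carries two nitrogens, the amino nitrogen outside the ring and N4 inside it, and its remaining heavy neighbour is C9. C8 sits between N4 and the ring oxygen. One molecule gives two here. C7-C9 breaks and N4-C8 breaks, which cuts the five-membered ring in two places; C9-C8 forms, and C7-N4 rises to a double bond, all in the same step. At the saddle point the reacting atoms C7, N4, C8 and C9 form a ring of four atoms. New in `[H]/[N:4]=[CH:7]\N` is the double bond from C7 to N4, with C7 holding the amino group and one hydrogen, and N4 one hydrogen. New in `O=[C:8]1[CH2:9]O1` is a three-membered ring of C8, C9 and the former ring oxygen, with C8 carrying its carbonyl oxygen and C9 its two hydrogens.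

Both barriers are electronic energies in the gas phase, counted from the minimum at the reactant end of the path, on geometries from B3LYP-D3(BJ)/def2-SVP. At B3LYP-D3(BJ)/def2-SVP this step's barrier is 88.1 kcal/mol, at ωB97M-V/def2-TZVP 92.7 kcal/mol: a move by +4.6 kcal/mol. Over 162 steps of the class, computed alike, that change has a median of +2.0 kcal/mol; its middle eight tenths run from -2.4 kcal/mol to +4.5 kcal/mol: this step lies over the upper end of that span. The class moves by +2.0 kcal/mol in the median, by less than its allowance; on a single step the median may help or not; the barrier at ωB97M-V/def2-TZVP of a next step computed alike is estimated by its barrier at B3LYP-D3(BJ)/def2-SVP with the class's median added, give or take 4.4 kcal/mol: eight of ten or more of the counted steps lay inside. Taken as it is, this step's barrier at B3LYP-D3(BJ)/def2-SVP misses the one at ωB97M-V/def2-TZVP by 4.6 kcal/mol; the sum with the median, 90.1 kcal/mol, is 2.6 kcal/mol off, within the allowance; the allowance is the longer of the span's two sides from the median, so a step beyond the end nearer the median can still lie within the allowance. This step is itself among the 162 steps counted.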